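`C[C@@H:7]1[CH:9]=[C:1](C(=O)C(F)(F)F)[CH2:4][N:8]=[N:3]1>>C/[CH:7]=[CH:9]\[C:1](C(=O)C(F)(F)F)=[CH2:4].[N:8]#[N:3]`

`C[C@@H:7]1[CH:9]=[C:1](c2ccccc2Cl)[CH2:4][N:8]=[N:3]1>>C/[CH:7]=[CH:9]\[C:1](c1ccccc1Cl)=[CH2:4].[N:8]#[N:3]`

Each of the two reactions drawn here, read from left to right, is a retro-Diels-Alder loss of dinitrogen from a 3,6-dihydropyridazine to a diene.

In the trifluoroacetyl member and the 2-chlorophenyl member alike, the reactant is a six-membered ring with two adjacent nitrogen atoms. Its atoms run N3, C7, C9, C1, C4, N8, and the ring closes through the N8-N3 double bond. C7 carries a methyl group and is a stereocentre; C4 is a methylene carbon; C9-C1 is the ring's carbon-carbon double bond. Two bonds break in each reaction, C7-N3 and C4-N8, and no new connection between atoms forms. C7-C9 rises to a double bond, C1-C4 rises to a double bond, C9-C1 drops to a single bond, and N8-N3 rises to a triple bond. The one group that is changed sits on C1, an atom that keeps its three neighbours and stands next to C4, a carbon that loses its bond to nitrogen. In the trifluoroacetyl member that group is a carbonyl carbon bearing a trifluoromethyl group; in the 2-chlorophenyl member it is a benzene ring with chlorine on the carbon beside the point of attachment. The products are dinitrogen, from N3 and N8, and an open-chain diene that keeps the methyl group and the changed group.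

The numbers compared are electronic energies in the gas phase; no structure is optimised anew for either level: the geometries are those of B3LYP-D3(BJ)/def2-SVP; gaps of 1.0 kcal/mol or less are left uncalled; a barrier means, for both members, the height above the reactant at its lowest located minimum.

The trifluoroacetyl member comes to a barrier of 12.0 kcal/mol at B3LYP-D3(BJ)/def2-SVP, the 2-chlorophenyl member to one of 15.2 kcal/mol, a gap of 3.2 kcal/mol with the trifluoroacetyl member as the lower.

At B3LYP-D3(BJ)/def2-TZVP the barrier is 10.7 kcal/mol for the trifluoroacetyl member and 13.4 kcal/mol for the 2-chlorophenyl member, a gap of 2.7 kcal/mol with the trifluoroacetyl member as the lower.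

The barriers move by -1.3 kcal/mol for the trifluoroacetyl member and by -1.8 kcal/mol for the 2-chlorophenyl member between B3LYP-D3(BJ)/def2-SVP and B3LYP-D3(BJ)/def2-TZVP; the gap between the two, counted as the 2-chlorophenyl member's barrier less the trifluoroacetyl member's, changes from +3.2 kcal/mol to +2.7 kcal/mol, by 0.5 kcal/mol.

Among 315 counted pairs that 253 reactions of the class form, barriers move by 1.6 kcal/mol in the median, gaps by 0.3 kcal/mol, each taken without its sign; in eight of ten pairs the gap moves by 0.7 kcal/mol at most; the order that is called at B3LYP-D3(BJ)/def2-SVP, in 144 pairs, stands at B3LYP-D3(BJ)/def2-TZVP in 123, is turned round in none and is too close to call in 21; this pair is among those counted.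

If a further pair of this class is in question, the gap at B3LYP-D3(BJ)/def2-SVP stands for the gap at B3LYP-D3(BJ)/def2-TZVP, give or take 0.7 kcal/mol in eight cases of ten; a single barrier is another matter: its median move, 1.6 kcal/mol, is at least twice the gap's, 0.3 kcal/mol; none of these numbers says how accurate either level is.

This pair's own move of the gap, 0.5 kcal/mol, lies within the 0.7 kcal/mol that covers eight cases of ten; and the order stands: the lower barrier is the trifluoroacetyl member's at B3LYP-D3(BJ)/def2-SVP and at B3LYP-D3(BJ)/def2-TZVP.

How often such an estimate holds was counted on some computed cases of the class; for further cases it may hold less often.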